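Frontier orbitals first, for the two molecules on the board: `C[N+:8](=[CH2:6])[CH2-:5].C[C:1](C1CCC1)=[CH2:4]>>C[N:8]1[CH2:6][CH2:4][C@:1](C)(C2CCC2)[CH2:5]1`. Partner A is `[CH2:6]=[N+:8]([CH2-:5])C`, which bears C5, C6 and N8, and partner B is `[CH2:4]=[C:1](C)C1CCC1`, which bears C1 and C4. On the left of the board we write the HOMO of partner A at -4.2 eV at B3LYP-D3(BJ)/def2-SVP and the LUMO of partner A at 0.0 eV at B3LYP-D3(BJ)/def2-SVP; on the right go the HOMO of partner B at -6.6 eV at B3LYP-D3(BJ)/def2-SVP and the LUMO of partner B at 0.5 eV at B3LYP-D3(BJ)/def2-SVP. Which filled orbital faces which empty one across the narrower gap? The gap from the HOMO of partner B to the LUMO of partner A at B3LYP-D3(BJ)/def2-SVP, 6.6 eV, is larger than the gap from the HOMO of partner A to the LUMO of partner B at B3LYP-D3(BJ)/def2-SVP, 4.7 eV.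

The step drawn here, read from left to right, is a 1,3-dipolar cycloaddition of an azomethine ylide to an alkene.

Now we read the drawing. Partner A is a chain of three atoms, C5, N8 and C6, with a methyl group and the positive formal charge on N8 and the negative formal charge on C5. Partner B carries a methyl group and a four-membered ring on C1, while C4 is a bare methylene end. Two new bonds form, C6-C4 and C5-C1, and a five-membered ring closes through N8. C6-N8 drops to a single bond, and so does C4-C1.

So we put our questions on the board. Does one new bond run ahead of the other? Where on the path does the saddle point lie? Which way does charge move, and what does the bending cost?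

By bond order is meant the Wiberg bond order in the IAO basis, by charge the IAO charge, at B3LYP-D3(BJ)/def2-SVP.

The transition state here is the endo one, with methyl as the reference group on the alkene, and its reacting atoms form a ring of five atoms. The optimised structure has a single imaginary frequency of 285i cm-1 and lengths of 2.49 Å for C6-C4 and 2.49 Å for C5-C1 at the transition state. For the bonding we read C6-C4 with a bond order of 0.26 and C5-C1 with a bond order of 0.24. C6-C4 and C5-C1 are about equally far along at the transition state, with a synchronicity of 0.98 at the transition state. And the position on the path? The transition state is early, and the two forming bonds have made 25% of their change in bond order on average at the transition state. As for the charge, partner A has given up 0.12 e of charge at the transition state, and partner B has taken up 0.12 e of charge at the transition state.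

We turn to energies. The setting, unless another is named: enthalpy, ωB97M-V/def2-TZVP//B3LYP-D3(BJ)/def2-SVP, the gas phase, with a barrier measured from the separated molecules. The calculation asks 5.6 kcal/mol of electronic energy to distort partner A into its transition-state shape at B3LYP-D3(BJ)/def2-SVP in the gas phase. Beside it we write 6.2 kcal/mol of electronic energy to distort partner B into its transition-state shape at B3LYP-D3(BJ)/def2-SVP in the gas phase. We also find an electronic interaction energy of -13.2 kcal/mol between the two distorted partners at the transition state at B3LYP-D3(BJ)/def2-SVP in the gas phase.

How high is the climb? The computed answer is a 3.2 kcal/mol barrier in enthalpy above the separated molecules at ωB97M-V/def2-TZVP//B3LYP-D3(BJ)/def2-SVP in the gas phase. And where does the step end? The calculation closes it with a -68.1 kcal/mol reaction energy in enthalpy between the separate, relaxed molecules of the two sides at ωB97M-V/def2-TZVP//B3LYP-D3(BJ)/def2-SVP in the gas phase.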